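At the reactant end of the path stands `C[C:3](=[C-:6]/[NH+:7]=[CH:2]/O)[CH3:4]`, with every bond still as drawn. C3 carries two methyl groups, one of them C4, and is double-bonded to C6, which bears the formal negative charge. C6 is joined to N7, the protonated nitrogen with the formal positive charge, and N7 is double-bonded to C2, the carbon that carries the hydroxyl group. The product is `C[C:3]#[C:6][NH:7][CH:2](O)[CH3:4]`. Reading one structure against the other gives the bookkeeping. The methyl carbon C4 leaves C3 and ends on C2: C4-C3 breaks and C2-C4 forms. C6-C3, drawn as a double bond in the reactant, is a triple bond in the product, and C2-N7 drops to a single bond. Both formal charges are gone in the product as drawn.

The drawn structures leave several things open. How high is the barrier for moving a methyl group from C3 across to C2? Where along the path does the transition state lie? Does the path pass through one stage or several? And how do the loss of the old bond to C4 and the making of the new one share the path?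

Two conventions are needed for what comes next. Throughout, bond orders are Wiberg bond orders in the IAO basis and charges are IAO charges. As for energies, energies are given in electronic energy at B3LYP-D3(BJ)/def2-SVP in the gas phase, unless something else is named, and a barrier is counted from the minimum at the reactant end of the path.

The place to begin is the methyl carbon C4 and its two partners, C3 and C2, near the start of the stretch. In the calculation, at 3% of the stretch of the path in which the bonds change the electronic energy at B3LYP-D3(BJ)/def2-SVP in the gas phase is 24.2 kcal/mol above the minimum at the reactant end of the path, with C2-C4 at 2.47 Å (bond order 0.05), C4-C3 at 1.66 Å (0.94).

On the shape of the profile, the path runs in one stage. For the saddle point, the transition state comes at 46% of the stretch of the path in which the bonds change, and judged by how far the bond changes have come, the transition state is central. The same three atoms are worth inspecting there: at 46% of the stretch of the path in which the bonds change the electronic energy at B3LYP-D3(BJ)/def2-SVP in the gas phase is 49.1 kcal/mol above the minimum at the reactant end of the path, with C2-C4 at 2.18 Å (bond order 0.41), C4-C3 at 2.09 Å (0.48).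

The question of how the two bonds to C4 share the path has only the computed halfway marks to speak for it. On the side of the old bond, C4-C3 reaches half of its change at 44% of the stretch of the path in which the bonds change. On the side of the new bond, C2-C4 reaches half of its change at 53% of that stretch.

The height of the climb comes out as a 49.1 kcal/mol barrier in electronic energy above the minimum at the reactant end of the path at B3LYP-D3(BJ)/def2-SVP in the gas phase. A single-point treatment on the same geometries yields a 48.2 kcal/mol barrier in electronic energy above the minimum at the reactant end of the path at ωB97M-V/def2-TZVP//B3LYP-D3(BJ)/def2-SVP in the gas phase.

What remains is to look at C4 once more near the product end, where the contact to C2 and the separation from C3 are again the quantities to read. There, at 96% of the stretch of the path in which the bonds change the electronic energy at B3LYP-D3(BJ)/def2-SVP in the gas phase is 12.1 kcal/mol above the minimum at the reactant end of the path, with C2-C4 at 1.76 Å (bond order 0.91), C4-C3 at 2.48 Å (0.04).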